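The question is which bonds change in the step `c1ccc(CC[S:9][O:7][CH2:5][C:3]#[CH:8])cc1>>c1ccc(CC[S@@:9]([CH:8]=[C:3]=[CH2:5])=[O:7])cc1`, what its barrier comes to in two kinds of calculation, and what that says for a next step of its class. In the reactant `c1ccc(CC[S:9][O:7][CH2:5][C:3]#[CH:8])cc1`, sulfur S9 bears a phenethyl group on one side and oxygen O7 on the other. O7 is joined to C5, a methylene carbon with two hydrogens, and C5 is joined to C3, one end of a terminal alkyne whose other end, C8, carries one hydrogen. The five atoms S9, O7, C5, C3 and C8 thus form an open chain, with S9 at one end and C8 at the other. The phenyl group and the two methylene groups of the phenethyl group lie outside that chain, and they are drawn unchanged in the product `c1ccc(CC[S@@:9]([CH:8]=[C:3]=[CH2:5])=[O:7])cc1`. No atom of either structure is drawn with a formal charge. As drawn, from left to right, this step is a [2,3]-sigmatropic rearrangement of a propargylic sulfenate to an allenyl sulfoxide. One bond forms and one breaks. C8-S9 forms, joining the two ends of the chain, and C8 now bears sulfur and its one hydrogen. C5-O7 breaks, and O7 stays on S9 alone. At the saddle point the reacting atoms form a ring of five atoms. O7-S9 rises to a double bond, and S9 is drawn with one defined configuration. C3-C5 rises to a double bond, and C8-C3, drawn triple in the reactant, is drawn double in the product. C3 thus stands between two double bonds and bears no hydrogen, and C5 is a terminal methylene carbon. On geometries from B3LYP-D3(BJ)/def2-SVP throughout: electronic energies in the gas phase, with barriers from the reactant at its lowest located minimum. This step's barrier is 22.2 kcal/mol at B3LYP/def2-SVP and 22.1 kcal/mol at B3LYP-D3(BJ)/def2-SVP: it moves by -0.1 kcal/mol. Eight of ten of the 65 steps of its class computed alike show a move between -4.0 kcal/mol and -0.8 kcal/mol, with a median of -2.3 kcal/mol: this step lies over the upper end of that span. A next step of this class computed alike: its barrier at B3LYP/def2-SVP plus the class's median, give or take 1.7 kcal/mol, is what to expect at B3LYP-D3(BJ)/def2-SVP: it held in eight of ten or more of these steps. On this step itself 22.2 kcal/mol with the median added gives 19.9 kcal/mol, 2.2 kcal/mol from the 22.1 kcal/mol at B3LYP-D3(BJ)/def2-SVP: outside that allowance; taken as it is, the barrier at B3LYP/def2-SVP misses that at B3LYP-D3(BJ)/def2-SVP by 0.1 kcal/mol; this step is one of the 65 steps counted.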